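How high is the barrier when this ketene closes to a ring, and what does the transition state look like: `CC(C)C[C:8](/[CH:9]=[CH:2]\[CH:6]=[CH2:7])=[C:1]=O>>CC(C)C[C:8]1=[CH:9][CH:2]=[CH:6][CH2:7][C:1]1=O`?

Let us start where a forecaster started, with the structures alone and no calculation at hand. The forecaster thought that the conjugated chain would fold until its methylene end C7 reached the ketene carbon C1.

Now read the drawing with me. C1 is double-bonded to oxygen and to C8, and C8 also bears an isobutyl group. From C8 the chain runs on through C9, C2 and C6 to C7. Join C7 to C1 and a ring closes, so C1-C7 is the one bond that forms, and no bond breaks. C8-C9 and C2-C6 each rise to a double bond, while C1-C8, C9-C2 and C6-C7 each drop to a single bond. The product holds a six-membered ring with a ketone in it.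

The step drawn here, read from left to right, is a six-electron ring closure of a dienylketene to a cyclohexa-2,4-dienone.

What did the forecaster make of this? It reasoned that C1 would be strongly electrophilic, with an in-plane orbital open to attack. It expected that C7 could feed electron density into that orbital without the twisting penalty of an all-carbon triene. The forecaster assumed that the reactive conformer would need little reorganization. Those points should make the closure an easy one. The forecaster argued that a high-energy cumulene going over to a conjugated ketone should release a great deal of energy, and that the transition state should therefore come early. It expected the forming bond to be well short of a full bond at that point.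

Let us turn to the calculation, and begin with the ground rules for its energies: what follows is electronic energy at PBE0-D3(BJ)/def2-TZVP on geometries from B3LYP-D3(BJ)/def2-SVP in the gas phase wherever nothing else is named, with each barrier counted from the reactant at its lowest located minimum. The transition state carries a single imaginary frequency of 454i cm-1, and the path has a single stage.

So, your first question, the height of the climb. From the reactant to this saddle point the calculation arrives at a 10.3 kcal/mol barrier in electronic energy above the reactant at its lowest located minimum at PBE0-D3(BJ)/def2-TZVP//B3LYP-D3(BJ)/def2-SVP in the gas phase. The blind forecast of 10.0 kcal/mol for the barrier in electronic energy above the reactant at its lowest located minimum at PBE0-D3(BJ)/def2-TZVP//B3LYP-D3(BJ)/def2-SVP in the gas phase lies 0.3 kcal/mol under the calculated value and counts as a hit.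

Beyond the saddle point lies the ring, and the two ends of the step are separated by a reaction energy of -31.2 kcal/mol in electronic energy between the separate, relaxed molecules of the two sides at PBE0-D3(BJ)/def2-TZVP//B3LYP-D3(BJ)/def2-SVP in the gas phase.

Your second question concerns the look of the transition state, so take the new bond. The optimised structure has C1-C7 at 2.26 Å at the transition state. The forecast of 2.20 Å for C1-C7 is 0.06 Å shorter than the calculated value and counts as a hit. The finished ring then has C1-C7 at 1.53 Å at the product end of the path.

Distances tell only part of the story, so we need a word on terms as well: by bond order is meant the Wiberg bond order in the IAO basis, by charge the IAO charge, at B3LYP-D3(BJ)/def2-SVP. The new bond appears as C1-C7 with a bond order of 0.26 at the transition state, and C1-C7 stands at 26% of its change in bond order. Around the chain, the calculation has C8-C9 with a bond order of 1.26 and C2-C6 with a bond order of 1.26. The three bonds bound for single-bond status stand as C1-C8 with a bond order of 1.44, C9-C2 with a bond order of 1.57 and C6-C7 with a bond order of 1.62.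

The blind forecast that the transition state would be early holds: the transition state is early.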